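Let us be clear about what the forecaster could see. It had the two drawn structures, the list of bonds that change, and the questions asked; it had no number from any calculation. You have the same drawings in front of you: the reactant `C=C(C)[N+:2](C)([C-:4](C)C)[CH3:1]` and the product `C=C(C)[N:2](C)[C:4](C)(C)[CH3:1]`.

What do the drawings say? In the reactant N2 bears a formal positive charge and four carbon neighbours: the methyl carbon C1, a second methyl group, an isopropenyl group, and C4. C4 bears a formal negative charge and two methyl groups. In the product both formal charges are gone, and C4 has three methyl groups, one of them C1. Two bonds change: C4-C1 forms and C1-N2 breaks. C1, N2 and C4 make up a ring of three atoms at the saddle point.

How did the forecaster argue about the barrier? The forecaster reasoned that a carbanion flanked only by alkyl groups is poorly stabilised, and it thought that this should put the reactant high in energy. The forecaster argued that a methyl group has neither a lone pair nor a pi system to help it bridge. It reasoned that this three-centre arrangement should cost energy, and it expected the poor stability of the ylide to offset that cost. The forecaster thought that the isopropenyl group could take up the lone-pair character developing on nitrogen, and that this should ease the loss of the methyl group.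

And the geometry? The forecaster expected that the bond from nitrogen to the methyl carbon would have to stretch before the carbanion carbon could reach that methyl. It expected the new bond to be the longer of the two distances. The forecaster concluded that the transition state should be called central.

Now the calculation, geometry before energy. The saddle point shows 2.15 Å for C4-C1 and 1.87 Å for C1-N2 at the transition state. A word on terms: by bond order is meant the Wiberg bond order in the IAO basis, by charge the IAO charge, at B3LYP-D3(BJ)/def2-SVP on the data set's geometries. The calculation gives C4-C1 with a bond order of 0.41 at the transition state and C1-N2 with a bond order of 0.51. On how far each has changed: C4-C1 has made 40% of its change in bond order, and C1-N2 has made 47% of its change in bond order. For the pair, on average the two forming and breaking bonds stand at 44% of their change in bond order. Where does the charge sit? The calculation gives a charge of -0.15 e on C4, a charge of -0.25 e on C1 and a charge of -0.08 e on N2.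

For the energies you need a convention: barriers are counted from the reactant as the data set optimised it on its own; unless something else is named they are given in electronic energy, in the gas phase, at B3LYP-D3/TZVP. The RGD1 data set gives the energies, at B3LYP-D3/TZVP; ours, on the set's geometries, are the bond orders and charges, at B3LYP-D3(BJ)/def2-SVP; the set assigned the saddle point to this reaction with a trained classifier, and it reports no path followed from it at a DFT level. How high is the climb? The calculation gives a barrier of 39.7 kcal/mol in electronic energy at B3LYP-D3/TZVP in the gas phase (above the reactant as the data set optimised it on its own). Between the two sides it gives a reaction energy in electronic energy at B3LYP-D3/TZVP in the gas phase (between the molecules of the two sides, each as the data set optimised it on its own) that comes to -70.6 kcal/mol. For the way back it gives a reverse barrier of 110.3 kcal/mol in electronic energy at B3LYP-D3/TZVP in the gas phase (above the product as the data set optimised it on its own).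

That leaves the verdicts, item by item. On the forming bond: the blind forecast of 2.30 Å for C4-C1 at the transition state is 0.15 Å longer than the calculated value and counts as a hit. On the breaking bond: the forecast of 2.10 Å for C1-N2 is 0.23 Å longer than the calculated value. On the look of the saddle point: the blind forecast that the transition state would be central holds: the transition state is central. On the barrier: the blind forecast of 23.0 kcal/mol for the barrier in electronic energy at B3LYP-D3/TZVP in the gas phase (above the reactant as the data set optimised it on its own) lies 16.7 kcal/mol under the calculated value.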